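How high is the barrier for this ring closure, and how far does that figure shift with what surrounds the molecule?

Let us begin with the drawing: `CC(=O)N[C:1](CCC/[CH:8]=[CH:9]/[CH:7]=[CH2:4])=[CH2:3]>>CC(=O)N[C@:1]12CCC[C@H:8]1[CH:9]=[CH:7][CH2:4][CH2:3]2`. Look at the left side of the arrow. C1 carries the nitrogen of an acetamide group and is joined by a double bond to C3, a methylene end. C1 also carries a chain of three methylene groups, and that chain runs to C8. C8 bears one hydrogen and opens the diene: C8 is double-bonded to C9, C9 is singly bonded to C7, and C7 is double-bonded to C4, a second methylene end. So the alkene and the diene belong to one molecule, linked by that chain alone.

Now read the right side of the arrow. C3 is joined to C4 and C1 is joined to C8, so two bonds form in the same step. Count the carbon-carbon double bonds: three stand on the left, the alkene's one and the diene's two, and one stands on the right, between C9 and C7. C1 now has four single bonds, to the nitrogen, to C3, to C8 and to the chain, and the acetamide group stays on it throughout. The product holds two rings that share the C1-C8 bond. C1, C3, C4, C7, C9 and C8 make a ring of six atoms, while C1, C8 and the three chain carbons make a ring of five. The saddle point between these two structures is the cis one. The height of that pass is a matter for the calculation.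

Each number in a solvent rests on single points at the gas-phase geometries, in electronic energy at B3LYP-D3(BJ)/def2-SVP, and is set against the gas phase; the barrier is counted from the minimum at the reactant end of the path; up to 0.5 kcal/mol counts as about the same. For this ring closure the calculation finds a barrier of 21.2 kcal/mol in the gas phase. In the conductor-like model acetonitrile raises the barrier by 1.5 kcal/mol and toluene raises it by 0.8 kcal/mol. In SMD acetonitrile raises the barrier by 1.7 kcal/mol and toluene raises it by 0.5 kcal/mol: the second counts as about the same as in the gas phase. For each solvent the two continuum models, the conductor-like one and SMD, give barriers within 0.5 kcal/mol of each other. Charges are IAO charges. The labelled atoms are C1 and C3 of the alkene and C8, C9, C7 and C4 of the diene; C4-C3 and C8-C1 form, C7-C9 rises to a double bond, and C4-C7, C9-C8 and C3-C1 each drop to a single bond. The labelled atoms bear about as much charge, whatever its sign, at the transition state as at the reactant end of the path. In every 100 steps computed alike whose labelled atoms bear about as much charge, signs aside, at the transition state, acetonitrile in the conductor-like model lowers the barrier in 46, raises it in 18 and leaves it about the same in 36: this step belongs to the 18 with the higher barrier; in SMD acetonitrile raises this step's barrier.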